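Two bonds have to be made in `CC(=O)[CH:2]=[N+:3]=[N-:5].COC[C:7](C)=[CH2:1]>>COC[C@:7]1(C)[N:5]=[N:3][C@@H:2](C(C)=O)[CH2:1]1`: C2-C1 and N5-C7. Nothing is broken outright. C2-N3 drops to a single bond, and C1-C7 drops to a single bond. N3-N5 is drawn double on both sides of the arrow.

Take the left side. `CC(=O)[CH:2]=[N+:3]=[N-:5]` is a diazo ketone: C2 carries one hydrogen and an acetyl group and is tied to N3, which bears a formal positive charge, and N3 is tied to N5, which bears a formal negative charge. The other partner, `[CH2:1]=[C:7](C)COC`, is an alkene with a methylene end, C1, and a second end, C7, that carries a methyl group and a methoxymethyl group. Read the new bonds against those ends: the diazo carbon C2 goes to the methylene end C1, and the outer nitrogen N5 goes to C7. That closes `COC[C@@:7]1(C)[CH2:1][C@H:2](C(C)=O)[N:3]=[N:5]1`, a ring of five atoms running C7, N5, N3, C2, C1 and back to C7. The formal charges are gone in this product, and C2 and C7 are both drawn as stereocentres. C7 now has four neighbours: N5, C1, the methyl group and the methoxymethyl group.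

Both new bonds belong to the same step. The optimised saddle point has the reacting atoms in a ring of five atoms, and the acetyl carbonyl group is s-trans to the reacting C2-N3 double bond. For anyone planning this ring closure, the plain question is how high that saddle point stands above the paired partners.

Each number in a solvent rests on single points at the gas-phase geometries, in electronic energy at B3LYP-D3(BJ)/def2-SVP, and is set against the gas phase; the barrier is counted from the complex of the two partners; up to 0.5 kcal/mol counts as about the same. The calculation gives a barrier of 20.4 kcal/mol in the gas phase. The acetyl group on C2 and the methoxymethyl group on C7 stand outside the ring of the product. In the conductor-like model acetonitrile raises the barrier by 0.5 kcal/mol and toluene raises it by 0.3 kcal/mol: both count as about the same as in the gas phase. In that ring, C2 and C7 are both bonded to C1. In SMD acetonitrile leaves the barrier unchanged to the tenth of a kcal/mol and toluene leaves it unchanged to the tenth of a kcal/mol: both count as about the same as in the gas phase. On the other side of the ring, N3 and N5 link C2 to C7. For each solvent the two continuum models, the conductor-like one and SMD, give barriers within 0.5 kcal/mol of each other. The charges are IAO charges. The labelled atoms are the diazo carbon C2, its two nitrogens N3 and N5, and the two alkene carbons C1 and C7; at them C2-C1 and N5-C7 form, C2-N3 drops to a single bond, C1-C7 drops to a single bond, and N3-N5 is drawn double on both sides. At the transition state the labelled atoms bear 0.28 e less charge, signs aside, than at the reactant end of the path. Take 100 steps computed alike whose labelled atoms bear over 0.10 e less charge, signs aside, at the transition state: acetonitrile in the conductor-like model lowers the barrier in 31 of them, leaves it about the same in 36 and raises it in 33; this step is among the 36 with about the same barrier; in SMD acetonitrile leaves this step's barrier about the same.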